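`O=[C:1]=[CH2:8].CC(C)(C(F)(F)F)[C:3]#[CH:4]`

Two new bonds have to be made here, C8-C4 and C1-C3, and two existing bonds change their order: C8-C1 drops to a single bond, and C3-C4 goes from a triple bond to a double bond. Nothing leaves and no hydrogen moves, so all the atoms on the left of the arrow end up in the one molecule on the right. The reaction as drawn is `O=[C:1]=[CH2:8].CC(C)(C(F)(F)F)[C:3]#[CH:4]>>CC(C)(C(F)(F)F)[C:3]1=[CH:4][CH2:8][C:1]1=O`.

The step drawn here, read from left to right, is a [2+2] cycloaddition of a ketene with an alkyne to a cyclobutenone.

Read the two molecules atom by atom. In the ketene, C1 carries the oxygen and is double bonded to C8, a methylene end with two hydrogens. In the alkyne, C4 is the terminal carbon with its single hydrogen, and C3 is the inner carbon. C3 is tied to a carbon that bears two methyl groups and a trifluoromethyl group. That substituted carbon is on neither list of changing bonds and stays on C3 across the arrow. The drawn product has a ring of four atoms, with a ketone oxygen on it and one carbon-carbon double bond inside it. C1 ends up bonded to C3 as well as C8, and C4 ends up bonded to C8 as well as C3.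

The level is B3LYP-D3(BJ)/def2-SVP in the gas phase and the energies are given in electronic energy, unless something else is named; a barrier is counted from the complex of the two partners. Bond orders are Wiberg bond orders in the IAO basis.

The drawing alone leaves two things open: how high the climb is, and how the work of making the two new bonds is shared out along the way. C8-C4 and C1-C3 are the two distances to watch. 26% into the stretch of the path in which the bonds change, the electronic energy at B3LYP-D3(BJ)/def2-SVP in the gas phase stands at 24.7 kcal/mol above the complex of the two partners; C8-C4 is 2.67 Å long (bond order 0.10), C1-C3 is 1.93 Å long (0.34).

Where does the transition state lie? The transition state comes at 41% of the stretch of the path in which the bonds change. The climb to it comes to a barrier of 27.4 kcal/mol in electronic energy above the complex of the two partners at B3LYP-D3(BJ)/def2-SVP in the gas phase. The second figure for that climb is a barrier of 33.2 kcal/mol in electronic energy above the complex of the two partners at ωB97M-V/def2-TZVP//B3LYP-D3(BJ)/def2-SVP in the gas phase.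

Do C1-C3 and C8-C4 change together, or one after the other? Along the path C1-C3 changes before C8-C4.

Now look again at C8-C4 and C1-C3. 74% into the stretch of the path in which the bonds change, the electronic energy at B3LYP-D3(BJ)/def2-SVP in the gas phase stands at 12.9 kcal/mol above the complex of the two partners; C8-C4 is 2.09 Å long (bond order 0.75), C1-C3 is 1.52 Å long (0.92). At 74% of that stretch the path is not yet at its end: the energy there lies 52.3 kcal/mol above the minimum at the product end of the path. The whole path has a reaction energy of -39.4 kcal/mol in electronic energy between the minima at the two ends of the path at B3LYP-D3(BJ)/def2-SVP in the gas phase.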